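In `C/[CH:9]=[CH:5]\C.N[O:3][CH:4]=O>>C[CH:9]([CH:4]=O)[CH:5](C)[O:3]N`, the alkene carbons C9 and C5 of `C/[CH:9]=[CH:5]\C` each bear one methyl group and one hydrogen, with the two methyl groups cis across the double bond, while in `N[O:3][CH:4]=O` the formyl carbon C4 bears a hydrogen and a doubly bonded oxygen and is joined through O3 to an amino group. Sorted by what happens to the bonds, this step stands with steps that start from two molecules, from a public data set, recomputed alike, in which likewise a carbon-carbon bond forms, a carbon-oxygen bond forms, a carbon-oxygen bond breaks and a carbon-carbon double bond becomes a single bond. The class takes in which changing bonds share an atom and leaves out all else in a structure; in size the members go up to 10 non-hydrogen atoms. The alkene is a butene, and its partner is a formate ester in which O3 carries the amino group through an oxygen-nitrogen bond. Each alkene carbon carries the same pair of groups. Which of the two takes the formyl carbon and which takes the oxygen makes no difference to the constitution of the product. C4-O3 breaks, parting the formyl group from the aminooxy group. C9-C4 forms, joining the formyl carbon to one alkene carbon, and C5-O3 forms, joining the oxygen to the other. C5-C9 drops to a single bond in the same step. At the saddle point, C9, C5, O3 and C4 form a ring of four atoms. In `C[CH:9]([CH:4]=O)[CH:5](C)[O:3]N`, C9 bears the formyl group and C5 bears the aminooxy group, each beside its methyl group and hydrogen. The geometries come from B3LYP-D3(BJ)/def2-SVP; the barriers, electronic energies in the gas phase, count from the separated molecules. -1.9 kcal/mol: by so much this step's barrier moves from M06-2X/def2-TZVP, 51.1 kcal/mol, to ωB97M-V/def2-TZVP, 49.2 kcal/mol. In its class, 179 steps computed alike, the same change comes to -2.8 kcal/mol in the median and to between -4.1 kcal/mol and -1.7 kcal/mol in eight of ten: this step lies inside that span. Take the barrier at M06-2X/def2-TZVP of a next step computed alike and add the median of its class; the barrier at ωB97M-V/def2-TZVP should lie within 1.3 kcal/mol of that: it held in eight of ten or more of these steps. For this step the sum of 51.1 kcal/mol and the median is 48.3 kcal/mol; the barrier at ωB97M-V/def2-TZVP is 49.2 kcal/mol, 0.9 kcal/mol away, within the allowance; without the median the distance is 1.9 kcal/mol. This step belongs to the 179 steps counted.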